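Notes to self, groups at the reacting atoms as drawn: `COC[C:7](=[O:2])[CH2:8][Si:1](C)(C)C>>COC[C:7]([O:2][Si:1](C)(C)C)=[CH2:8]`. The step drawn here, read from left to right, is a 1,3-shift of a silyl group from carbon to oxygen. Both molecules are neutral and open-chain, with no ring on either side. The left side is a ketone. C7 is the carbonyl carbon, double-bonded to O2, and its two other neighbours are a methoxymethyl group and the methylene carbon C8. O2 is bonded to C7 alone on this side. C8 carries two hydrogens and Si1, and Si1 carries three methyl groups: a trimethylsilyl group, attached through C8 to the carbonyl carbon. The right side is a silyl enol ether. O2 has two neighbours here, C7 and Si1, and the three methyl groups on Si1 make O2 the oxygen of a trimethylsilyl ether. C7 is bonded to the methoxymethyl group, O2 and C8, and C8 is a methylene end with two hydrogens and C7 as its only heavy-atom neighbour. Comparing the two sides, Si1-O2 is the new bond, and Si1-C8 breaks. C8-C7 rises to a double bond, and C7-O2 drops to a single bond. By reaction energy is meant the difference between the reactant and the product, each at its lowest located minimum; the comparison is of electronic energies in the gas phase; both levels are run on one set of geometries, from B3LYP-D3(BJ)/def2-SVP. For this step the calculation gives a reaction energy of -8.1 kcal/mol at B3LYP-D3(BJ)/def2-SVP and of -9.8 kcal/mol at B3LYP-D3(BJ)/def2-TZVP; that is a shift of -1.7 kcal/mol. For this class (203 counted steps), shifts run from -3.3 kcal/mol to -1.8 kcal/mol in eight cases of ten, with a median of -2.5 kcal/mol; this step is among those counted and lies over that span. For a further step in this class, take 2.5 kcal/mol off the value at B3LYP-D3(BJ)/def2-SVP, and the result estimates its reaction energy at B3LYP-D3(BJ)/def2-TZVP, give or take 0.8 kcal/mol, as far as that span reaches from the median; what the margin covers is the shift's spread among the counted steps, not the error of either level. Worked on this step, -8.1 kcal/mol less 2.5 kcal/mol makes -10.6 kcal/mol; the value computed at B3LYP-D3(BJ)/def2-TZVP is -9.8 kcal/mol; the difference, 0.8 kcal/mol, is inside the margin; since the margin is the span's longer side, a step beyond the end nearer the median can still lie inside it.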